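Start with the drawing: `C[S:2]Cc1cc(F)cc(F)c1.C[CH:4](C)[Br:7]>>C[S@+:2](Cc1cc(F)cc(F)c1)[CH:4](C)C.[Br-:7]`. On the left, S2 carries a methyl group and a methylene group, and that methylene leads on to a benzene ring with two fluorine atoms. The ring stands one carbon away from the sulfur. In the other molecule, C4 carries two methyl groups, one hydrogen and Br7. The two methyl groups on C4 are the same, so C4 is no stereocentre. On the right, S2 carries three different carbon groups and a formal positive charge, and the drawing gives it one definite handedness. Bromide stands apart as a free anion. The step drawn here, read from left to right, is a bimolecular alkylation of a sulfide by an alkyl halide to a sulfonium salt. Two bonds are at stake: S2-C4 forms and C4-Br7 breaks.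

A chemist planning this step wants one number for the barrier, but which one goes in the notebook? How high is the saddle point in bare electronic energy? What happens to that figure once vibrations, heat and the standard state come in? How much does it depend on the method? And where does the step end?

Some ground rules come before any energy: the level is ωB97M-V/def2-TZVP//B3LYP-D3(BJ)/ma-def2-SVP (with p functions on hydrogen) in a conductor-like polarizable continuum model of acetonitrile and the energies are given in electronic energy, unless something else is named; a barrier is counted from the separated molecules; the geometries were optimised in that medium too. On this footing, the calculation gives the step a barrier of 19.4 kcal/mol in electronic energy above the separated molecules at ωB97M-V/def2-TZVP//B3LYP-D3(BJ)/ma-def2-SVP (with p functions on hydrogen) in a conductor-like polarizable continuum model of acetonitrile.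

Now go through the kinds of energy one at a time. With zero-point energy included, the step has a barrier of 19.0 kcal/mol in electronic energy with zero-point energy above the separated molecules at ωB97M-V/def2-TZVP//B3LYP-D3(BJ)/ma-def2-SVP (with p functions on hydrogen) in a conductor-like polarizable continuum model of acetonitrile. The enthalpy of activation is the difference in enthalpy between the saddle point and the separated reactants, the heat taken up per mole on the way to the top. For this step the computed value is a barrier of 19.7 kcal/mol in enthalpy above the separated molecules at ωB97M-V/def2-TZVP//B3LYP-D3(BJ)/ma-def2-SVP (with p functions on hydrogen) in a conductor-like polarizable continuum model of acetonitrile. Free energy comes next, where the step shows a barrier of 29.1 kcal/mol in free energy (harmonic, 1 atm) above the separated molecules at ωB97M-V/def2-TZVP//B3LYP-D3(BJ)/ma-def2-SVP (with p functions on hydrogen) in a conductor-like polarizable continuum model of acetonitrile. Swapping the treatment of the low modes gives a barrier of 31.2 kcal/mol in free energy (low modes after Grimme, 1 atm) above the separated molecules at ωB97M-V/def2-TZVP//B3LYP-D3(BJ)/ma-def2-SVP (with p functions on hydrogen) in a conductor-like polarizable continuum model of acetonitrile. Swapping the standard state as well, the harmonic treatment gives a barrier of 27.2 kcal/mol in free energy (harmonic, 1 M) above the separated molecules at ωB97M-V/def2-TZVP//B3LYP-D3(BJ)/ma-def2-SVP (with p functions on hydrogen) in a conductor-like polarizable continuum model of acetonitrile. The same standard state with the Grimme treatment gives a barrier of 29.3 kcal/mol in free energy (low modes after Grimme, 1 M) above the separated molecules at ωB97M-V/def2-TZVP//B3LYP-D3(BJ)/ma-def2-SVP (with p functions on hydrogen) in a conductor-like polarizable continuum model of acetonitrile.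

The next thing to vary is the method, on unchanged geometries. Keeping the structures of the saddle point and of the minima on both sides as B3LYP-D3(BJ)/ma-def2-SVP (with p functions on hydrogen) gave them, the barrier in electronic energy above the separated molecules in a conductor-like polarizable continuum model of acetonitrile is 12.2 kcal/mol at B3LYP-D3(BJ)/ma-def2-SVP (with p functions on hydrogen), 13.2 kcal/mol at B3LYP-D3(BJ)/def2-TZVP, 17.2 kcal/mol at PBE0-D3(BJ)/def2-TZVP, 19.5 kcal/mol at ωB97X-D/def2-TZVP and 19.4 kcal/mol at ωB97M-V/def2-TZVP.

Where does the step lead, once bromide has left? The path closes with a reaction energy in electronic energy between the minima at the two ends of the path at ωB97M-V/def2-TZVP//B3LYP-D3(BJ)/ma-def2-SVP (with p functions on hydrogen) in a conductor-like polarizable continuum model of acetonitrile that comes to -8.3 kcal/mol. The geometry method gives a reaction energy in electronic energy between the minima at the two ends of the path at B3LYP-D3(BJ)/ma-def2-SVP (with p functions on hydrogen) in a conductor-like polarizable continuum model of acetonitrile that comes to -8.5 kcal/mol.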